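`C[B:8](C)[C@H:3]1[CH:9]=[CH:7][CH:6]=[C:1]1Br>>C[B:8](C)[C@@H:9]1[CH:3]=[C:1](Br)[CH:6]=[CH:7]1`

`CCC[C:1]1=[CH:6][CH:7]=[CH:9][C@@H:3]1[B:8](C)C>>CCC[C:1]1=[CH:3][C@@H:9]([B:8](C)C)[CH:7]=[CH:6]1`

Taken from left to right as drawn, the one reaction is a [1,5]-sigmatropic shift of a boryl group around a cyclopentadiene ring and so is the other.

Both the bromo member and the propyl member are built on a five-membered carbon ring, whose atoms stand round the ring as C1, C3, C9, C7 and C6, and both carry a dimethylboryl group with its boron atom labelled B8. On the left-hand side of each reaction stands a cyclopentadiene with B8 on C3; this ring carbon also bears one hydrogen and has only single bonds. On the right-hand side stands the isomeric cyclopentadiene with B8 on C9, which is now the ring carbon with only single bonds. B8-C9 forms and B8-C3 breaks. In the ring, C3-C1 and C7-C6 rise to double bonds, while C9-C7 and C6-C1 drop to single bonds. The one group that is changed sits on C1: a bromine atom in the bromo member, a propyl chain in the propyl member. C1 is itself an atom whose ring bonds change, through C3-C1 and C6-C1. On the left-hand side C1 stands next to C3, the carbon that holds B8. On the right-hand side the group is still on C1, and C3 lies between C1 and C9, the carbon that holds B8.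

The structures of reactants and products were optimised once, at B3LYP-D3(BJ)/def2-SVP, and both levels use them; reaction energies are ranked with their signs, the more negative being the lower, and not ranked at 1.0 kcal/mol or less apart; right-hand side less left-hand side, taken between the reactant and the product, each at its lowest located minimum: that is either member's reaction energy; the reaction energies compared are electronic ones, for the gas phase. Taken at B3LYP-D3(BJ)/def2-SVP, the reaction energy is 1.3 kcal/mol in the bromo member's case and 0.1 kcal/mol in the propyl member's; the propyl member's reaction energy is the lower of the two, by 1.2 kcal/mol. At ωB97M-V/def2-TZVP the reaction energy of the bromo member is 1.0 kcal/mol and that of the propyl member -0.1 kcal/mol; the two differ by 1.1 kcal/mol, with the propyl member the lower. The difference, the propyl member's reaction energy less the bromo member's, is what a formal exchange would cost or give: the propyl member's reaction forwards together with the bromo member's backwards. From B3LYP-D3(BJ)/def2-SVP to ωB97M-V/def2-TZVP, -0.3 kcal/mol is the shift of the bromo member's reaction energy and -0.2 kcal/mol that of the propyl member's; with its sign, the difference is -1.2 kcal/mol before and -1.1 kcal/mol after the change, 0.1 kcal/mol apart. In this class, where 71 pairs of 53 reactions are counted, one reaction energy shifts by 0.9 kcal/mol and a pair's difference by 0.6 kcal/mol (median sizes); in eight pairs out of ten the difference changes by 1.0 kcal/mol at most; 49 pairs can be ranked at B3LYP-D3(BJ)/def2-SVP, and at ωB97M-V/def2-TZVP the ranking is unchanged in 31, reversed in none and lost, as too close, in 18; this pair is part of that count. If the pair is a new one of this class, estimate the difference at ωB97M-V/def2-TZVP by the one at B3LYP-D3(BJ)/def2-SVP; eight times out of ten the two lie within 1.0 kcal/mol; in 31 of the 49 ranked pairs the lower member stays the same; for a single reaction energy the median shift is 0.9 kcal/mol, above the difference's 0.6 kcal/mol yet under two times that; what is measured is the change of level, not the error of either level. Held against that rule, this pair's difference changes by 0.1 kcal/mol, within the rule's 1.0 kcal/mol; the propyl member stays the lower member, at B3LYP-D3(BJ)/def2-SVP and at ωB97M-V/def2-TZVP.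

How often such an estimate holds was counted on some computed cases of the class; for further cases it may hold less often.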